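The question is this: for the step `CC(=O)N(C)[C:1](=[CH2:3])[N-:9][N+:6]#[C:2]C>>CC(=O)N(C)[C:1]1=[N:9][N:6]=[C:2](C)[CH2:3]1`, which bonds have to be made and broken, what does its barrier come to in two kinds of calculation, where does it stand in its class, and what is to be allowed for on a next step of that class?

As drawn, from left to right, this step is a 1,5-electrocyclisation of an N-vinyl nitrile imine.

The bond to be made is C2-C3, which joins the two ends of a chain of five atoms, linked in the order C3, C1, N9, N6, C2. No bond has to be broken outright as drawn. At one end of the chain, C3 is a methylene end, doubly bonded to C1. C1 also bears N9 and the amide nitrogen. That nitrogen carries a methyl group and an acetyl group, and all of its bonds are the same on both sides as drawn. N9 has a formal negative charge and is joined to N6 by a single bond. N6 has a formal positive charge and is joined to C2 by a triple bond. C2, at the other end of the chain, carries a methyl group. Beside the new bond, three drawn changes of order complete the step. N9-C1 rises to a double bond. C1-C3 drops to a single bond. C2-N6 drops to a double bond. No hydrogen shifts. What is new on the right is a five-membered ring with no formal charge on either nitrogen, in which C3 stands as a methylene group between C1 and C2.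

Electronic energies in the gas phase, barriers from the reactant at its lowest located minimum; both levels on geometries from B3LYP-D3(BJ)/def2-SVP. The barrier of this step: 16.2 kcal/mol at B3LYP-D3(BJ)/def2-SVP; 14.6 kcal/mol at ωB97M-V/def2-TZVP; the move, -1.6 kcal/mol. Eight of ten of the 99 steps of its class computed alike show a move between -4.6 kcal/mol and -2.9 kcal/mol, with a median of -3.3 kcal/mol: this step lies over the upper end of that span. A next step of this class computed alike: its barrier at B3LYP-D3(BJ)/def2-SVP plus the class's median, give or take 1.3 kcal/mol, is what to expect at ωB97M-V/def2-TZVP: it held in eight of ten or more of these steps. For this step the sum did not come within the allowance: 12.9 kcal/mol, 1.7 kcal/mol from its barrier at ωB97M-V/def2-TZVP; without the median added the miss is 1.6 kcal/mol; this step is itself among the 99 steps counted.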